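Exam question: in which ring of atoms do the bonds change in the step `C[CH2:1][NH:4][C:2](N)=O>>[H]/[N:4]=[CH:1]\C.N[CH:2]=O`, and how large is its barrier?

The bonds change in a ring of four atoms at the saddle point: C1, H1, C2 and N4. The steps of one class all share one pattern of changing bonds between the same elements; in this step a carbon-hydrogen bond forms, a carbon-hydrogen bond breaks, a carbon-nitrogen bond breaks and a carbon-nitrogen single bond becomes a double bond; the members are steps that start from one molecule, taken from two public data sets and computed anew. The sorting looks at the changing bonds and at which of them share an atom, at nothing beyond in the molecule; the members hold up to 10 non-hydrogen atoms.

The reactant is ethylurea, a single open-chain molecule. C2 is its carbonyl carbon and bears the oxygen, an amino group and N4. N4 links C2 to C1 and bears one hydrogen of its own. C1 is the methylene carbon of the ethyl group; it bears a methyl group, N4 and two hydrogens, one of which is H1. C1-H1 breaks and the new bond C2-H1 forms. N4-C2 breaks, and the one molecule becomes two. C1-N4 rises to a double bond. The products are ethanimine and formamide. In ethanimine, C1 now bears a methyl group, one hydrogen and the double bond to N4. In formamide, C2 now bears the former H1 in the place of N4.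

The two barriers are taken from the minimum at the reactant end of the path; one level serves throughout, B3LYP-D3(BJ)/def2-SVP in the gas phase, for geometries and harmonic frequencies too; in this class one molecule passes through the saddle point. The zero-point energy is the vibrational energy left at absolute zero; the saddle point's share less the starting point's is added to the electronic barrier. This step's barrier goes from 96.0 kcal/mol in electronic energy to 92.1 kcal/mol with zero-point energy: by -3.9 kcal/mol. In the 83 steps counted for this class the median correction is -4.1 kcal/mol, four in five from -5.1 kcal/mol to -3.6 kcal/mol; this step's correction lies inside that range. On a further step of the class take 4.1 kcal/mol off the electronic barrier and keep a margin of 1.0 kcal/mol: that held in at least four of five counted steps. For this step the median correction gives 91.9 kcal/mol, the computed barrier 92.1 kcal/mol: a gap of 0.2 kcal/mol, inside the margin.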